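The question is which bonds change in the step `CO[C:5](=O)[C@:4]1(C)[CH:2]=[CH:6][CH:3]=[C:8]1C(F)F>>CO[C:5](=O)[C@:8]1(C(F)F)[C:4](C)=[CH:2][CH:6]=[CH:3]1`, and what barrier the calculation gives for it. C4 carries a methyl group and the methyl ester group, the latter joined through its carbonyl carbon C5. C8, the ring neighbour of C4, carries the difluoromethyl group and no hydrogen. C2, C6 and C3 each carry one hydrogen. The reactant `CO[C:5](=O)[C@:4]1(C)[CH:2]=[CH:6][CH:3]=[C:8]1C(F)F` is a cyclopentadiene whose five ring atoms run C4, C2, C6, C3, C8 and close back to C4; its double bonds are C2-C6 and C3-C8, and C4 is its one saturated ring carbon and a stereocentre as drawn. As drawn, from left to right, this step is a [1,5]-sigmatropic shift of an acyl group around a cyclopentadiene ring.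

The group that shifts is the ester group, and C5 is its point of attachment. The C5-C4 bond breaks and the C5-C8 bond forms, in the same step, so C5 passes from C4 to the neighbouring ring atom C8. The methoxy group and the carbonyl oxygen stay as they are on C5. Four ring bonds change their order as drawn. C4-C2 rises to a double bond and C3-C6 rises to a double bond, while C8-C3 drops to a single bond and C6-C2 drops to a single bond. In the product `CO[C:5](=O)[C@@:8]1(C(F)F)[CH:3]=[CH:6][CH:2]=[C:4]1C`, C8 is the saturated ring carbon and the stereocentre, bearing the ester group beside the difluoromethyl group, and C4 bears the methyl group as its one substituent.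

On geometries from B3LYP-D3(BJ)/def2-SVP throughout: electronic energies in the gas phase, with barriers from the reactant at its lowest located minimum. +0.6 kcal/mol: by so much this step's barrier moves from B3LYP/def2-SVP, 28.9 kcal/mol, to B3LYP-D3(BJ)/def2-SVP, 29.5 kcal/mol. Of its class 136 steps are computed alike: for them that move has a median of +0.4 kcal/mol, and eight of ten lie between -0.3 kcal/mol and +1.2 kcal/mol: this step lies inside that span. Between B3LYP/def2-SVP and B3LYP-D3(BJ)/def2-SVP the class's median move is small, +0.4 kcal/mol: on a next step of this class computed alike it is the allowance that counts: 0.8 kcal/mol around the barrier at B3LYP/def2-SVP with the median added, as in eight of ten or more of these steps. This step's own sum, 29.3 kcal/mol, misses its barrier at B3LYP-D3(BJ)/def2-SVP by 0.2 kcal/mol: within the allowance; taken as it is, the barrier at B3LYP/def2-SVP misses that at B3LYP-D3(BJ)/def2-SVP by 0.6 kcal/mol; this step is one of the 136 steps counted.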